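On seeing `c1ccc([C:4]#[N+:6][S-:7])cc1.C/[CH:5]=[CH:9]/OC(F)(F)F>>C[C@H:5]1[C:4](c2ccccc2)=[N:6][S:7][C@@H:9]1OC(F)(F)F`, the forecaster thought that the two new bonds might form to different extents. As drawn, from left to right, this step is a 1,3-dipolar cycloaddition of a nitrile sulfide to an alkene. Partner A is `[S-:7][N+:6]#[C:4]c1ccccc1`, which bears C4, N6 and S7, and partner B is `C/[CH:5]=[CH:9]/OC(F)(F)F`, which bears C5 and C9.

Reading the drawing: C4 carries the phenyl ring, N6 has the formal plus charge and S7 the formal minus charge at the end of the chain. On the other side, C5 carries the methyl group and C9 the trifluoromethoxy group. C4-C5 forms and S7-C9 forms. The product holds a ring of five atoms, with the phenyl group on one of its carbons.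

The forecaster reasoned that S7 was large and soft and that C4 was the electrophilic end of partner A. It reasoned that the oxygen on C9 would feed lone-pair density into the double bond, which would make C5 the nucleophilic carbon. The forecaster thought that C4 and C5 made the stronger orbital match, so C4-C5 should be the more advanced bond. Sulfur was expected to reach C9 from farther away, because of its larger covalent radius and because that bond should trail. The forecaster thought that this polarity match would ease the barrier, while the methyl and trifluoromethoxy groups would add some resistance. The alkene was also thought to be weakly activated. The forecaster judged that both forming bonds would stay long against their final values. It concluded that a strongly exothermic ring closure would make the transition state early.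

Now the calculation, starting with the shape of the path. The path has a single stage, and the transition state has a single imaginary frequency of 393i cm-1. Of the stretching of the two forming bonds in the imaginary mode, C4-C5 makes up 79%.

On the carbon side, the path ends with C4-C5 measuring 1.53 Å at the product end of the path. The optimised transition state has C4-C5 measuring 2.17 Å at the transition state. The forecast of 2.20 Å for C4-C5 is 0.03 Å longer than the calculated value and counts as a hit.

On the sulfur side, the path ends with S7-C9 measuring 1.85 Å at the product end of the path. The saddle structure shows S7-C9 measuring 2.76 Å at the transition state. The forecast of 2.55 Å for S7-C9 is 0.21 Å shorter than the calculated value.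

How far have the bonds come? Charges and bond orders need a convention first: the bond orders are of Wiberg's kind, in the IAO basis and the charges are IAO charges, at B3LYP-D3(BJ)/def2-SVP. On sulfur the calculation has a charge of -0.10 e on S7 at the reactant end of the path, and then a charge of 0.00 e on S7 at the transition state. On the alkene side there is a charge of -0.13 e on C5 at the reactant end of the path, and then a charge of -0.19 e on C5 at the transition state. The new bonds stand at a C4-C5 bond order of 0.32 and an S7-C9 bond order of 0.26. The two bonds already present come in at a C4-N6 bond order of 2.11 and a C5-C9 bond order of 1.55. C4-C5 has made 33% of its change in bond order, and S7-C9 has made 26% of its change in bond order. The two forming bonds have made 29% of their change in bond order on average. The blind forecast that the transition state would be early holds: the saddle point is early.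

That leaves the energy. Energies are given in electronic energy at ωB97M-V/def2-TZVP//B3LYP-D3(BJ)/def2-SVP in the gas phase and a barrier is counted from the separated molecules, unless something else is named. Across the whole step the calculation has a -52.1 kcal/mol reaction energy between the separate, relaxed molecules of the two sides, in electronic energy at ωB97M-V/def2-TZVP//B3LYP-D3(BJ)/def2-SVP in the gas phase. Getting the partners into shape has its price: the electronic distortion energy of partner B at B3LYP-D3(BJ)/def2-SVP in the gas phase, 9.1 kcal/mol, is smaller than that of partner A, 18.2 kcal/mol. Set against that stands an electronic interaction energy of -21.0 kcal/mol between the two distorted partners at the transition state at B3LYP-D3(BJ)/def2-SVP in the gas phase. For the frontier orbitals, partner A has the HOMO of partner A at -5.7 eV at B3LYP-D3(BJ)/def2-SVP and the LUMO of partner A at -1.9 eV at B3LYP-D3(BJ)/def2-SVP. Partner B has the HOMO of partner B at -7.0 eV at B3LYP-D3(BJ)/def2-SVP and the LUMO of partner B at 0.1 eV at B3LYP-D3(BJ)/def2-SVP. The gap from the HOMO of partner B to the LUMO of partner A at B3LYP-D3(BJ)/def2-SVP, 5.1 eV, is smaller than the gap from the HOMO of partner A to the LUMO of partner B at B3LYP-D3(BJ)/def2-SVP, 5.9 eV.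

For the climb itself, one set of structures, the saddle point and the minima on both sides as optimised at B3LYP-D3(BJ)/def2-SVP, gives a barrier in electronic energy above the separated molecules in the gas phase of 6.4 kcal/mol at B3LYP-D3(BJ)/def2-SVP, 17.7 kcal/mol at B3LYP/6-31G(d), 6.0 kcal/mol at PBE0-D3(BJ)/def2-SVP, 9.7 kcal/mol at PBE0-D3(BJ)/def2-TZVP and 11.8 kcal/mol at ωB97M-V/def2-TZVP. The blind forecast of 13.0 kcal/mol for the barrier in electronic energy above the separated molecules at ωB97M-V/def2-TZVP//B3LYP-D3(BJ)/def2-SVP in the gas phase lies 1.2 kcal/mol over the calculated value and counts as a hit.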